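`CC/[CH:9]=[N+:8](/C)[O-:6].N#CC[C:1]#[CH:5]`

C9-C5 and O6-C1: are these the bonds you have to make, and is there any bond you have to break? Read the reaction: `CC/[CH:9]=[N+:8](/C)[O-:6].N#CC[C:1]#[CH:5]>>CC[C@@H:9]1[N:8](C)[O:6][C:1](CC#N)=[CH:5]1`. The step drawn here, read from left to right, is a 1,3-dipolar cycloaddition of a nitrone to an alkyne.

What stands on the left? The nitrone `CC/[CH:9]=[N+:8](/C)[O-:6]` has C9 doubly bonded to N8, and C9 carries an ethyl group and one hydrogen. N8 carries a methyl group and a positive formal charge, and O6, bonded to N8, carries the negative one. The alkyne `N#CC[C:1]#[CH:5]` has a triple bond joining C5 to C1. C5 bears one hydrogen, and C1 bears a methylene group linked to a cyano group.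

And on the right? The product `CC[C@@H:9]1[N:8](C)[O:6][C:1](CC#N)=[CH:5]1` is one neutral molecule with a five-membered ring of C9, N8, O6, C1 and C5. Which bonds are new? C9-C5 joins the nitrone carbon to the alkyne carbon bearing hydrogen, and O6-C1 joins the oxygen to the alkyne carbon bearing the side chain. What is gone? No bond breaks outright. C9-N8 drops to a single bond, and C5-C1, triple on the left, is a double bond on the right. The formal charges on N8 and O6 are gone. C9 is a stereocentre in the product, drawn with one configuration.

Each reaction energy is taken between the separate, relaxed molecules of the two sides; both levels are run on one set of geometries, from B3LYP-D3(BJ)/def2-SVP; electronic energies in the gas phase are used throughout. For this step the calculation gives a reaction energy of -53.0 kcal/mol at B3LYP-D3(BJ)/def2-SVP and of -45.9 kcal/mol at B3LYP-D3(BJ)/def2-TZVP; the shift is +7.1 kcal/mol. Over 416 counted steps of this class, shifts run from +6.4 kcal/mol to +8.9 kcal/mol in eight cases of ten, with a median of +7.6 kcal/mol; among those counted, this step lies inside that span. On a further step of the class, the estimate of the reaction energy at B3LYP-D3(BJ)/def2-TZVP is the value at B3LYP-D3(BJ)/def2-SVP plus 7.6 kcal/mol, with a margin of 1.3 kcal/mol, that span's farthest reach from its median; the margin tells how well the one level can stand in for the other in this class, not how accurate either is. Applied to this step, the rule turns -53.0 kcal/mol into -45.4 kcal/mol (plus 7.6 kcal/mol); at B3LYP-D3(BJ)/def2-TZVP the calculation gives -45.9 kcal/mol; 0.5 kcal/mol apart, inside the margin.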